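Can you take me through the step `[CH3:6][OH:3].C/[N:9]=[CH:7]/CCc1ccccc1>>[CH2:6]=[O:3].C[NH:9][CH2:7]CCc1ccccc1` and tell me how high its barrier is?

Let us start with the bonds that have to be made and broken: H6-C7 and H3-N9 form, while H6-C6 and O3-H3 break. The step drawn here, read from left to right, is an uncatalysed transfer of two hydrogens from an alcohol to an imine. The alcohol is methanol, `[CH3:6][OH:3]`. Its single carbon, C6, carries three hydrogens, of which H6 is the one that leaves, and it is joined to O3, which carries H3. The imine, `C/[N:9]=[CH:7]/CCc1ccccc1`, has its double bond between C7 and N9. N9 carries a methyl group and, as drawn, no hydrogen. C7 carries one hydrogen and a chain of two methylene groups that ends in a phenyl ring. None of the bonds in the methyl group, the chain or the ring stands among those that change. Nothing in the drawing bears a formal charge, on either side of the arrow.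

Now follow the two hydrogens. H6 passes from carbon to carbon, from C6 to C7. H3 passes from oxygen to nitrogen, from O3 to N9. Each of them lands on a different end of the imine double bond, and both come from neighbouring atoms of methanol. On the alcohol's side, C6-O3 rises to a double bond, which gives formaldehyde, `[CH2:6]=[O:3]`. On the imine's side, C7-N9 drops to a single bond, which gives the secondary amine `C[NH:9][CH2:7]CCc1ccccc1`: N9 now bears the former H3, and C7 now bears the former H6 as its second hydrogen.

On geometries from B3LYP-D3(BJ)/def2-SVP throughout: electronic energies in the gas phase, with barriers from the separated molecules. From B3LYP-D3(BJ)/def2-SVP to B3LYP-D3(BJ)/def2-TZVP this step's barrier goes from 18.4 kcal/mol to 23.9 kcal/mol: by +5.5 kcal/mol. Of its class 50 steps are computed alike: for them that move has a median of +5.7 kcal/mol, and eight of ten lie between +5.0 kcal/mol and +6.8 kcal/mol: this step lies inside that span. The barrier at B3LYP-D3(BJ)/def2-SVP with the class's median added came within 1.1 kcal/mol of the barrier at B3LYP-D3(BJ)/def2-TZVP in eight of ten or more of these steps: allow for as much on a next step of the class. For this step too the sum came within the allowance: 24.1 kcal/mol, 0.2 kcal/mol from its barrier at B3LYP-D3(BJ)/def2-TZVP; taken as it is, the barrier at B3LYP-D3(BJ)/def2-SVP misses that at B3LYP-D3(BJ)/def2-TZVP by 5.5 kcal/mol; this step is itself among the 50 steps counted.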